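The azide `C[N:6]=[N+:3]=[N-:5]` has a methyl group on N6, N3 in the middle of the chain, and a terminal N5 that bears no substituent. The ring alkene `C1CC[C:9](C2CC2)=[CH:4]C1` is a six-membered ring whose double bond joins C9 and C4. C9 carries the cyclopropyl group and a ring methylene. C4 carries one hydrogen and a ring methylene.

Which end of the azide goes to which alkene carbon? Two bonds form on either path, and at the transition state the reacting atoms form a ring of five atoms. The cyclopropyl-bearing carbon at substituted nitrogen path forms N6-C9 and N5-C4, and its product is `C[N:6]1[N:3]=[N:5][C@@H:4]2CCCC[C@@:9]21C1CC1`. The cyclopropyl-bearing carbon at terminal nitrogen path forms N6-C4 and N5-C9, and its product is `C[N:6]1[N:3]=[N:5][C@@:9]2(C3CC3)CCCC[C@@H:4]12`. On both paths the bond between C9 and C4 drops to a single bond, as does the bond between N6 and N3.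

What should the structures alone lead one to think? The forecaster reasoned that C4 would be the nucleophilic end of the alkene. It reasoned that C9 would tolerate positive character best, with the cyclopropyl group and the ring alkyls as support. The forecaster expected N5 to reach for C4 and N6 to close onto C9. On that path the positive charge should sit on the carbon with the cyclopropyl group. On the other path it should land on C4, a carbon with no such help. The forecaster thought that the methyl group on N6 would take back part of this advantage beside the new quaternary carbon. The forecaster expected that the path joining C9 to N6 would have the lower barrier, by a gap moderated in this way.

The setting, unless another is named: electronic energy, ωB97M-V/def2-TZVP//B3LYP-D3(BJ)/def2-SVP, the gas phase, with a barrier measured from the separated molecules. On the order of the two barriers, the blind forecast that the cyclopropyl-bearing carbon at substituted nitrogen path would have the lower barrier holds: the barrier in electronic energy above the separated molecules at ωB97M-V/def2-TZVP//B3LYP-D3(BJ)/def2-SVP in the gas phase on the cyclopropyl-bearing carbon at terminal nitrogen path, 22.3 kcal/mol, is higher than that on the cyclopropyl-bearing carbon at substituted nitrogen path, 21.1 kcal/mol. The blind forecast of 2.0 kcal/mol for the gap by which the cyclopropyl-bearing carbon at substituted nitrogen path would lie below the other, both barriers taken in electronic energy above the separated molecules at ωB97M-V/def2-TZVP//B3LYP-D3(BJ)/def2-SVP in the gas phase, came out 0.8 kcal/mol too large, which counts as a hit.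

How far apart do the reacting atoms stand at each saddle point? The calculation finds lengths of 2.18 Å for N6-C9 and 2.13 Å for N5-C4 at the transition state of the cyclopropyl-bearing carbon at substituted nitrogen path. Turning to the other path, the optimised structure has lengths of 2.17 Å for N6-C4 and 2.13 Å for N5-C9 at the transition state of the cyclopropyl-bearing carbon at terminal nitrogen path.

What does the comparison of the two paths come to? The cyclopropyl-bearing carbon at substituted nitrogen path is favoured over the cyclopropyl-bearing carbon at terminal nitrogen path, of the paths computed: the barrier in electronic energy above the separated molecules at ωB97M-V/def2-TZVP//B3LYP-D3(BJ)/def2-SVP in the gas phase of the cyclopropyl-bearing carbon at terminal nitrogen path lies 1.2 kcal/mol above that of the cyclopropyl-bearing carbon at substituted nitrogen path.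

How far have the new bonds come at these saddle points? The bond orders are of Wiberg's kind, in the IAO basis, at B3LYP-D3(BJ)/def2-SVP. On that scale, the mean share of their change in bond order that the two forming bonds have made at the transition state of the cyclopropyl-bearing carbon at substituted nitrogen path, 35%, and that at the transition state of the cyclopropyl-bearing carbon at terminal nitrogen path, 36%, are about the same. Beside these shares stand a synchronicity of 0.90 at the transition state of the cyclopropyl-bearing carbon at substituted nitrogen path and a synchronicity of 0.95 at the transition state of the cyclopropyl-bearing carbon at terminal nitrogen path. As for the position along the path, the transition state is early in both paths.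

The two products remain to be set side by side. Once the rings are closed and the molecules relaxed, the reaction energy in electronic energy between the separate, relaxed molecules of the two sides at ωB97M-V/def2-TZVP//B3LYP-D3(BJ)/def2-SVP in the gas phase on the cyclopropyl-bearing carbon at substituted nitrogen path, -30.4 kcal/mol, is higher than that on the cyclopropyl-bearing carbon at terminal nitrogen path, -34.0 kcal/mol. A second pair of barriers comes from the calculation that supplied the geometries, where the barrier in electronic energy above the separated molecules at B3LYP-D3(BJ)/def2-SVP in the gas phase on the cyclopropyl-bearing carbon at terminal nitrogen path, 16.0 kcal/mol, is higher than that on the cyclopropyl-bearing carbon at substituted nitrogen path, 14.6 kcal/mol.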